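The bonds to be made and broken are read from the labelled reaction `C1CC12[CH:3]=[CH:7][CH:9]=[CH:6]2.C[C:5](c1ccccc1)=[S:2]>>C[C@@:5]1(c2ccccc2)[C@H:3]2C3(CC3)[C@H:6]([CH:9]=[CH:7]2)[S:2]1`. The step drawn here, read from left to right, is a hetero-Diels-Alder reaction of a diene with a thiocarbonyl compound. The diene `[CH:7]1=[CH:3]C2([CH:6]=[CH:9]1)CC2` is a five-membered carbocycle with double bonds between C3 and C7 and between C9 and C6. C3 and C6 are each attached to the remaining ring atom, a spiro carbon shared with a cyclopropane ring, and each of them carries one hydrogen. The thiocarbonyl compound `C[C:5](=[S:2])c1ccccc1` has a methyl group and a phenyl group on C5, and C5 is doubly bonded to S2, which has no other substituent. Two bonds form, C3-C5 and C6-S2. No pair of atoms loses its bond outright. C5-S2 drops to a single bond, C3-C7 drops to a single bond, C9-C6 drops to a single bond, and C7-C9 rises to a double bond. The product `C[C@:5]1(c2ccccc2)[S:2][C@H:6]2[CH:9]=[CH:7][C@@H:3]1C21CC1` is one bicyclic molecule with C3 and C6 as its bridgeheads. Three bridges join them: the spiro carbon, the pair C7 and C9, and the pair C5 and S2. The atoms C3, C5, S2, C6, C9 and C7 make up a six-membered ring. C5 is bonded to a methyl group, a phenyl group, S2 and C3. The product is drawn with a defined configuration at C3, C5 and C6. The comparison is of electronic energies in the gas phase; one set of geometries, optimised at B3LYP-D3(BJ)/def2-SVP, serves both levels; each reaction energy is taken between the separate, relaxed molecules of the two sides. For this step the calculation gives a reaction energy of -18.1 kcal/mol at B3LYP-D3(BJ)/def2-SVP and of -22.7 kcal/mol at ωB97M-V/def2-TZVP; the shift is -4.6 kcal/mol. Over 160 counted steps of this class, the shift has its median at -3.8 kcal/mol; -5.9 kcal/mol to -1.6 kcal/mol holds eight of ten; among those counted, this step lies inside that span. For a further step in this class, the reaction energy at ωB97M-V/def2-TZVP is estimated as the one at B3LYP-D3(BJ)/def2-SVP less 3.8 kcal/mol, with a margin of 2.2 kcal/mol, as far as that span reaches from the median; the margin tells how well the one level can stand in for the other in this class, not how accurate either is; a margin of more than half the median (2.2 kcal/mol on 3.8 kcal/mol) leaves the sign of the shift settled in eight cases of ten and its size open between -5.9 kcal/mol and -1.6 kcal/mol: what carries over is which way, not how far. Worked on this step, -18.1 kcal/mol less 3.8 kcal/mol makes -21.9 kcal/mol; the calculation at ωB97M-V/def2-TZVP has -22.7 kcal/mol, a gap of 0.8 kcal/mol, inside the margin; taken over unchanged, the value at B3LYP-D3(BJ)/def2-SVP would lie 4.6 kcal/mol from the one at ωB97M-V/def2-TZVP.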